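The tert-butyl member is drawn as `C/[N+:5]([CH2-:1])=[CH:3]\C#N.CC(C)(C)[CH:7]=[CH2:8]>>CC(C)(C)[C@@H:7]1[CH2:1][N:5](C)[C@H:3](C#N)[CH2:8]1`, and the acetamido member as `C/[N+:5]([CH2-:1])=[CH:3]\C#N.CC(=O)N[CH:7]=[CH2:8]>>CC(=O)N[C@H:7]1[CH2:1][N:5](C)[C@@H:3](C#N)[CH2:8]1`. One class holds both reactions shown: taken from left to right as drawn, either one is a 1,3-dipolar cycloaddition of an azomethine ylide to an alkene.

The single change between the two structures is one group: a tert-butyl group in the tert-butyl member, an acetamido group in the acetamido member. On the left-hand side of each reaction stand two separate molecules. One is the azomethine ylide, identical in both members: N5 bears a methyl group, a formal positive charge, a double bond to C3 and a single bond to C1, a methylene carbon with a formal negative charge, and C3 carries a cyano group. The other is the alkene, with a double bond between C7 and the methylene end C8. On the right-hand side of each reaction stands one neutral molecule, built on a five-membered ring of C7, C1, N5, C3 and C8. It has two bonds that the left-hand side lacks: C3-C8 and C1-C7. The C8-C7 double bond drops to a single bond. The double bond between the ring nitrogen and the cyano-bearing carbon is gone, a single bond standing in its place, and both formal charges are gone. The changed group sits on C7 on both sides, directly on an atom whose bonds change; the acetamido group is joined there through its nitrogen.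

The structures of reactants and products were optimised once, at B3LYP-D3(BJ)/def2-SVP, and both levels use them; a reaction energy is, for both members, the difference between the separate, relaxed molecules of the two sides, left-hand side subtracted from right-hand side; what is compared throughout is the electronic reaction energy in the gas phase; two reaction energies within 1.0 kcal/mol of each other are too close to call; otherwise the more negative one is named as the lower. At M06-2X/def2-TZVP, -60.8 kcal/mol is computed as the reaction energy of the tert-butyl member, -58.1 kcal/mol as that of the acetamido member; the tert-butyl member's reaction energy is the lower of the two, by 2.7 kcal/mol. For the reaction energy at ωB97M-V/def2-TZVP the calculation returns -65.5 kcal/mol for the tert-butyl member and -63.2 kcal/mol for the acetamido member: the tert-butyl member is lower in reaction energy by 2.3 kcal/mol. The difference, the acetamido member's reaction energy less the tert-butyl member's, is what a formal exchange would cost or give: the acetamido member's reaction forwards together with the tert-butyl member's backwards. The step from M06-2X/def2-TZVP to ωB97M-V/def2-TZVP changes the reaction energy of the tert-butyl member by -4.7 kcal/mol and that of the acetamido member by -5.1 kcal/mol; the difference reads +2.7 kcal/mol at M06-2X/def2-TZVP and +2.3 kcal/mol at ωB97M-V/def2-TZVP and so changes by 0.4 kcal/mol. Within the class (381 counted pairs from 354 reactions), 0.3 kcal/mol is the median size of a difference's change, 4.5 kcal/mol that of a reaction energy's shift; in eight pairs out of ten the change is 0.7 kcal/mol or less; of 293 pairs with a lower member at M06-2X/def2-TZVP, that member is still the lower at ωB97M-V/def2-TZVP in 272, the other one in none, and the call is too close in 21; that count includes this pair. On a further pair from this class, no correction is applied: the difference at M06-2X/def2-TZVP is taken over at ωB97M-V/def2-TZVP, and eight times out of ten that misses by 0.7 kcal/mol or less; of the 293 ranked pairs the ranking survives in 272; for a single reaction energy the median shift is 4.5 kcal/mol, two times the difference's 0.3 kcal/mol or more; whether either level is right in itself, these counts do not say. The rule, applied to this pair, misses by 0.4 kcal/mol, within the 0.7 kcal/mol allowed; and the tert-butyl member keeps the lower reaction energy from M06-2X/def2-TZVP to ωB97M-V/def2-TZVP.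

How often such an estimate holds was counted on some computed cases of the class; for further cases it may hold less often.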